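Which bonds have to be made and broken in `[N-:8]=[N+:5]=[O:7].COC(=O)[CH:1]=[C:4](C)C>>COC(=O)[C@H:1]1[O:7][N:5]=[N:8][C:4]1(C)C`?

O7-C1 and N8-C4 have to be made, and none is drawn as broken: O7-N5 drops to a single bond, and C1-C4 drops to a single bond. The step drawn here, read from left to right, is a 1,3-dipolar cycloaddition of nitrous oxide to an alkene.

Take the two molecules in turn. Nitrous oxide is a chain of three atoms, N8, N5 and O7, drawn with two double bonds. N8 carries the formal negative charge, N5 carries the formal positive charge, and O7 has no formal charge. The alkene is a methyl ester: C1 bears one hydrogen and the ester group, attached through its carbonyl carbon, while C4 bears two methyl groups.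

The product is a new five-membered ring made of C1, O7, N5, N8 and C4, with a double bond between N5 and N8. C1 now bears O7 along with its hydrogen and ester group, and C4 bears N8 along with its two methyl groups. The product carries no formal charge, and C1 is drawn as a stereocentre with one configuration.

The two barriers told here count from the separated molecules; in this class two molecules meet at the saddle point; all at B3LYP-D3(BJ)/def2-SVP in the gas phase, the geometries and harmonic frequencies too. No vibration is ever at rest; what all of them keep at absolute zero is the zero-point energy, and its change enters the barrier. In electronic energy the barrier is 27.3 kcal/mol, with zero-point energy 28.2 kcal/mol: this step's correction comes to +0.9 kcal/mol. With 284 of the class's steps counted the median correction is +1.0 kcal/mol; four in five range from +0.7 kcal/mol to +1.2 kcal/mol; the step told here lies inside that range. For a further step of the class: its electronic barrier plus 1.0 kcal/mol, margin 0.3 kcal/mol: enough in at least four of five counted steps. For this step the sum is 28.3 kcal/mol, the computed barrier 28.2 kcal/mol: a gap of 0.1 kcal/mol, inside the margin.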